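In the step `c1ccc(C[C:9](=[O:7])[N-:4][N+:6]#[C:2]c2ccccc2)cc1>>c1ccc(C[c:9]2[o:7][c:2](-c3ccccc3)[n:6][n:4]2)cc1`, C2-O7 forms, and C9-O7, N4-C9 and C2-N6 change their order. As drawn, from left to right, this step is a ring closure of an N-acyl nitrile imine to a 1,3,4-oxadiazole.

The reactant `[O:7]=[C:9](Cc1ccccc1)[N-:4][N+:6]#[C:2]c1ccccc1` is an open chain. A benzyl group is attached through its methylene carbon to the carbonyl carbon C9. C9 holds O7 by a double bond and N4 by a single bond. N4 is joined to N6 by a single bond, and N6 is triply bonded to C2, which carries a phenyl group. The molecule is neutral overall, with two formal charges of opposite sign on neighbouring atoms: negative on N4 and positive on N6. Neither C9 nor C2 bears a hydrogen atom.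

O7 and C2 are the two ends of a chain of five atoms, running O7, C9, N4, N6, C2, so a bond between them closes a ring. Reactant and product are isomers: no atom enters or leaves, and no hydrogen atom changes its place.

C2-O7 is the new bond. C9-O7 drops to a single bond. With the product ring written in alternating single and double bonds, N4-C9 rises to a double bond and C2-N6 drops to a double bond. The product `c1ccc(C[c:9]2[n:4][n:6][c:2](-c3ccccc3)[o:7]2)cc1` holds a five-membered ring of one oxygen, two neighbouring nitrogens and two carbons. C2 now bears O7, N6 and the phenyl group, C9 bears O7, N4 and the benzyl group, and no formal charge remains.

Counted from the reactant at its lowest located minimum; in this class one molecule passes through the saddle point; all at B3LYP-D3(BJ)/def2-SVP in the gas phase, the geometries and harmonic frequencies too. Vibrations keep half a quantum each even at absolute zero: the zero-point energy; its change on the way to the saddle point goes into the barrier. This reaction's barrier: 6.3 kcal/mol in electronic energy, 5.9 kcal/mol with zero-point energy; the correction is -0.4 kcal/mol. 97 reactions counted for the class: a median correction of -0.4 kcal/mol, four in five between -0.5 kcal/mol and -0.3 kcal/mol. Among these reactions a correction of -0.4 kcal/mol brought the electronic barrier to the one with zero-point energy, within a margin of 0.1 kcal/mol, in at least four cases in five. Here: 5.9 kcal/mol with the median correction, 5.9 kcal/mol by the calculation: 0.0 kcal/mol apart, inside the margin.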